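Taking the step `O=C([C@H]1C[C@@H:6]2[C:2](=O)[O:8][C@H:1]1[CH:5]=[CH:4]2)C(F)(F)F>>O=[C:2]=[O:8].O=C([C@H]1C[CH:6]=[CH:4][CH:5]=[CH:1]1)C(F)(F)F`, which bonds between the labelled atoms have to be broken and made, and what stands on each side?

The step drawn here, read from left to right, is a retro-Diels-Alder loss of carbon dioxide from the bicyclic adduct of a 2-pyrone and an alkene.

C6-C2 and C1-O8 have to be broken, and these two bonds are the ones that break. No pair of atoms that stands apart in the reactant is bonded in the products. The new bonding lies between atoms already joined: C6-C4 rises to a double bond, C5-C1 rises to a double bond, and O8-C2 rises to a double bond, while C4-C5 drops to a single bond.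

The reactant side is one molecule, `O=[C:2]1[O:8][C@H:1]2[CH:5]=[CH:4][C@@H:6]1C[C@@H]2C(=O)C(F)(F)F`, a bicyclic ester. Its bridgehead carbons are C1 and C6, each bearing one hydrogen and each drawn as a stereocentre. Three bridges of two atoms join them: the ester bridge of O8 and C2, the alkene bridge of C5 and C4, and a saturated bridge of two carbons. Any two of the bridges make up a six-membered ring. In the saturated bridge, the methylene carbon is bonded to C6, and the carbon bonded to C1 bears the trifluoroacetyl group.

The product side is two molecules. The first, `O=[C:2]=[O:8]`, is carbon dioxide, with C2 at its centre and O8 as one of its two oxygens. The second, `O=C([C@@H]1[CH:1]=[CH:5][CH:4]=[CH:6]C1)C(F)(F)F`, is a cyclohexadiene whose conjugated diene runs through C6, C4, C5 and C1, and C1 and C6 are now alkene carbons.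

In this class one molecule becomes two; the level is B3LYP-D3(BJ)/def2-SVP in the gas phase, for geometries and harmonic frequencies too; both reaction energies are taken between the separate, relaxed molecules of the two sides, the reactant side's energy being taken off the product side's. The electronic reaction energy of this step, -3.6 kcal/mol, becomes -7.3 kcal/mol with zero-point energy: the correction amounts to -3.7 kcal/mol. The correction is a change in zero-point energy, the energy that every vibration keeps even at absolute zero: one molecule ends as two, so some vibrations have turned into free motion, and the product side holds less zero-point energy. Leaving the class aside and counting all 8,144 computed steps in which one molecule becomes two, none larger than 24 non-hydrogen atoms, the middle one of the corrections is -3.8 kcal/mol; four in five stay between -5.0 kcal/mol and -2.4 kcal/mol; where no class is known, take 3.8 kcal/mol off the electronic reaction energy and keep a margin of 1.4 kcal/mol. -3.6 kcal/mol is the median correction of 384 counted steps of this one class; four in five of them lie from -3.8 kcal/mol to -3.1 kcal/mol; this step's own correction lies inside that range. The reaction energy with zero-point energy of a further step of this class is estimated by its electronic reaction energy less 3.6 kcal/mol, the margin being 0.5 kcal/mol, that range's farthest reach from its median; such a margin covers the correction alone and says nothing of how accurate either reaction energy is. Here the rule by the count of molecules yields -7.4 kcal/mol and the calculation -7.3 kcal/mol: a gap of 0.1 kcal/mol, inside that rule's margin of 1.4 kcal/mol. By the class's rule the estimate is -3.6 kcal/mol less 3.6 kcal/mol, or -7.2 kcal/mol: a gap of 0.1 kcal/mol to the computed -7.3 kcal/mol, inside that rule's margin of 0.5 kcal/mol; of the two rules neither lands nearer.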